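`NC(=O)[NH+:6]([O-:7])[C:8](N)=O`

Let us put the two bonds on the board. C8-O7 forms, and N6-C8 breaks. That is the whole list of changes, and it is worth drawing slowly.

The reactant is `NC(=O)[NH+:6]([O-:7])[C:8](N)=O`. N6 carries a formal positive charge, one hydrogen, the oxide oxygen O7 with its formal negative charge, and two carbamoyl groups. C8 is the carbonyl carbon of one of those groups. The product is `NC(=O)[NH:6][O:7][C:8](N)=O`. There O7 stands between N6 and C8, both formal charges are gone, and N6 keeps its hydrogen and the other carbamoyl group. So the carbamoyl group on C8 moves from nitrogen to the neighbouring oxygen. N6, O7 and C8 are the reacting atoms, and at the transition state they form a ring of three atoms.

What do we want to know as we walk along? Where on the path does the transition state lie? How high is it? Where do the three atoms stand at that point, and where do they stand when the changes are close to done? Does the path pause anywhere on the way?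

We need two conventions on the board. For the energies, barriers are counted from the minimum at the reactant end of the path; unless something else is named they are given in electronic energy, in the gas phase, at B3LYP-D3(BJ)/def2-SVP. For the bonds, the bond orders are of Wiberg's kind, in the IAO basis.

We begin with the question of a pause, and the calculation gives a plain reply: the path runs in one stage. There is one saddle point to look for, then, and we look for its place next. According to the calculation, the transition state lies at 22% of the stretch of the path in which the bonds change. On how to call that place, judged by how far the bond changes have come, the transition state is early.

Now we look at the three-membered ring itself at the top. The things to watch are the distance from O7 to C8, the distance from N6 to C8, and the bond order that goes with each. The calculation finds that at 22% of the stretch of the path in which the bonds change the electronic energy at B3LYP-D3(BJ)/def2-SVP in the gas phase is 21.9 kcal/mol above the minimum at the reactant end of the path, with C8-O7 at 1.75 Å (bond order 0.40), N6-C8 at 1.62 Å (0.59).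

For the height of the climb the calculation gives a 21.9 kcal/mol barrier in electronic energy above the minimum at the reactant end of the path at B3LYP-D3(BJ)/def2-SVP in the gas phase. On the same geometries, a second level gives a 20.5 kcal/mol barrier in electronic energy above the minimum at the reactant end of the path at ωB97M-V/def2-TZVP//B3LYP-D3(BJ)/def2-SVP in the gas phase.

How do the two bonds share the stretch? We let the calculation mark where each passes its midpoint. For the new bond, C8-O7 is half changed at 30% of the stretch of the path in which the bonds change. For the old one, N6-C8 is half changed at 36% of that stretch.

What remains is the product end. We keep our eyes on the same two distances and the same two bond orders, and on where the energy stands relative to our starting minimum. In the calculation, at 98% of the stretch of the path in which the bonds change the electronic energy at B3LYP-D3(BJ)/def2-SVP in the gas phase is -16.0 kcal/mol above the minimum at the reactant end of the path, with C8-O7 at 1.41 Å (bond order 0.87), N6-C8 at 2.21 Å (0.02).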